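A: We begin at the reactant end of the path, with the step as drawn: `C[Si](C)(C)[C:2]([CH2:3][CH2:6][C:4](F)=[CH2:5])=[CH2:9]>>C[Si](C)(C)[C:2](=[CH2:3])[CH2:9][CH2:5][C:4](F)=[CH2:6]`.

B: Read me the left side, atom by atom.

A: C2 carries the trimethylsilyl group and is double-bonded to C9. It is also joined to C3, C3 to C6 and C6 to C4. C4 carries the fluorine and is double-bonded to C5. So C9, C2, C3, C6, C4 and C5 form an open chain of six carbons with a double bond at each end.

B: And the right side?

A: The trimethylsilyl group stays on C2 and the fluorine stays on C4. C5-C9 forms and C6-C3 breaks. C3-C2 rises to a double bond and C4-C6 rises to a double bond. C5-C4 drops to a single bond and C2-C9 drops to a single bond.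

B: What class of step is this?

A: The step drawn here, read from left to right, is a Cope rearrangement. The molecules on the two sides of this step are the same, though atoms have changed places: the step is degenerate.

B: On what footing do we count?

A: The level is B3LYP-D3(BJ)/def2-SVP in the gas phase, the energies are given in electronic energy and a barrier is counted from the minimum at the reactant end of the path, unless something else is named. The charges are IAO charges and the bond orders are of Wiberg's kind, in the IAO basis.

B: How far apart are C5 and C9 near the reactant end of the path, and how long is C6-C3?

A: In the calculation, 4% into the stretch of the path in which the bonds change, the electronic energy at B3LYP-D3(BJ)/def2-SVP in the gas phase stands at 12.0 kcal/mol above the minimum at the reactant end of the path; C5-C9 is 2.52 Å long (bond order 0.07), C6-C3 is 1.59 Å long (0.94).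

B: Where does the transition state lie?

A: The transition state comes at 50% of the stretch of the path in which the bonds change.

B: How high is the barrier to reach it?

A: The calculation finds a 32.0 kcal/mol barrier in electronic energy above the minimum at the reactant end of the path at B3LYP-D3(BJ)/def2-SVP in the gas phase. Beside it stands a 36.2 kcal/mol barrier in electronic energy above the minimum at the reactant end of the path at ωB97M-V/def2-TZVP//B3LYP-D3(BJ)/def2-SVP in the gas phase.

B: How far have C5-C9 and C6-C3 changed in bond order at that saddle point?

A: At the transition state the two forming and breaking bonds stand, on average, at 50% of their change in bond order; under 40% counts as early and over 60% as late, so it is central; the per cent of the stretch measures something else, the place on the way. C2, C3, C6, C4, C5 and C9 are the reacting atoms there, and they form a ring of six atoms in a chair. The path has a single stage.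

B: Stay with C5-C9 and C6-C3. Where do they stand on the other side of the barrier?

A: On that side, 96% into the stretch of the path in which the bonds change, the electronic energy at B3LYP-D3(BJ)/def2-SVP in the gas phase stands at 12.5 kcal/mol above the minimum at the reactant end of the path; C5-C9 is 1.58 Å long (bond order 0.94), C6-C3 is 2.53 Å long (0.07). From the point at 96% of that stretch the energy has 12.5 kcal/mol yet to fall to the minimum at the product end of the path. The step has a 0.0 kcal/mol reaction energy in electronic energy between the minima at the two ends of the path at B3LYP-D3(BJ)/def2-SVP in the gas phase.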